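`C[C:7](=[O:9])[C@@H:3](c1ccncc1)[SiH3:1]>>C/[C:7]([O:9][SiH3:1])=[CH:3]\c1ccncc1`

`C[C:7](=[O:9])[C@@H:3](C1OCCO1)[SiH3:1]>>C/[C:7]([O:9][SiH3:1])=[CH:3]\C1OCCO1`

The pair shown is made of two reactions of a single class: each time, from left to right as drawn, a 1,3-shift of a silyl group from carbon to oxygen.

One group on C3 is the single change between the two structures: the 4-pyridyl member has a pyridine ring there, joined through the ring carbon opposite the nitrogen, and the 1,3-dioxolan-2-yl member has a five-membered ring with two oxygens, joined through the carbon between those oxygens. On the left-hand side of each reaction stands a ketone. Its C7 carries a methyl group, is double-bonded to O9 and is joined to C3, and C3 carries one hydrogen, the silyl group through Si1, and the changed group. On the right-hand side of each stands a silyl enol ether, with Si1 on O9. In both members Si1-O9 forms and Si1-C3 breaks, C3-C7 rises to a double bond, and C7-O9 drops to a single bond. The changed group sits directly on C3, an atom whose bonds change, on both sides. On the left-hand side it shares C3 with Si1. On the right-hand side it stands on a carbon of the new double bond, with C7 and O9 between it and Si1.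

Both reaction energies are defined alike: the difference between the reactant and the product, each at its lowest located minimum, with the left-hand side subtracted; two reaction energies within 1.0 kcal/mol of each other are too close to call; otherwise the more negative one is named as the lower; reactants and products keep the structures optimised at B3LYP-D3(BJ)/def2-SVP, at whichever level their energy is computed; only the level changes; the reaction energies stay electronic and in the gas phase.

The 4-pyridyl member has a reaction energy of -10.6 kcal/mol at B3LYP/def2-SVP, the 1,3-dioxolan-2-yl member one of -4.8 kcal/mol; the 4-pyridyl member's reaction energy is the lower of the two, by 5.8 kcal/mol.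

At B3LYP-D3(BJ)/def2-SVP the 4-pyridyl member shows a reaction energy of -8.5 kcal/mol, the 1,3-dioxolan-2-yl member one of -3.5 kcal/mol; the two differ by 5.0 kcal/mol, with the 4-pyridyl member the lower.

Subtracting the 4-pyridyl member's reaction energy from the 1,3-dioxolan-2-yl member's gives the energy of a formal exchange: the 1,3-dioxolan-2-yl member's reaction forwards, the 4-pyridyl member's backwards.

Between B3LYP/def2-SVP and B3LYP-D3(BJ)/def2-SVP the shifts in reaction energy are +2.1 kcal/mol for the 4-pyridyl member, +1.3 kcal/mol for the 1,3-dioxolan-2-yl member; that takes the difference from +5.8 kcal/mol to +5.0 kcal/mol: a change of 0.8 kcal/mol.

From 185 reactions of this class 196 pairs were formed and counted: by size, reaction energies shift by 1.4 kcal/mol in the median and differences change by 0.6 kcal/mol; eight in ten differences change by no more than 1.4 kcal/mol; 156 pairs can be ranked at B3LYP/def2-SVP, and at B3LYP-D3(BJ)/def2-SVP the ranking is unchanged in 135, reversed in none and lost, as too close, in 21; this pair is one of the pairs counted for the class.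

Given a further pair from this class, carry the difference at B3LYP/def2-SVP over unchanged; eight times out of ten the difference at B3LYP-D3(BJ)/def2-SVP lies within 1.4 kcal/mol of that; in 135 of the 156 ranked pairs the lower member stays the same; for a single reaction energy the median shift is 1.4 kcal/mol: at least twice a difference's 0.6 kcal/mol; whether either level is right in itself, these counts do not say.

In this pair the difference changes by 0.8 kcal/mol, within the rule's 1.4 kcal/mol; at B3LYP/def2-SVP as at B3LYP-D3(BJ)/def2-SVP, the lower reaction energy belongs to the 4-pyridyl member.

How often such an estimate holds was counted on some computed cases of the class; for further cases it may hold less often.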